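`CC(C)(C)[N+:2](=[CH2:4])[O-:6].C1CC1[C:9]#[CH:7]`

Which carbon of the triple bond in `C1CC1[C:9]#[CH:7]`, C7 or C9, goes to O6 of `CC(C)(C)[N+:2](=[CH2:4])[O-:6]`, and how high is the barrier each way?

Look at the two molecules as you would on the board. Take the three-atom unit: C4 is a methylene end, double-bonded to N2; N2 carries the tert-butyl group and a formal positive charge; O6 carries a formal negative charge. Across from it, C9 carries the cyclopropyl group and C7 carries a hydrogen. What does that give you? C4 and O6 are two ends, each in need of a carbon of the triple bond, and there are two ways to pair them.

One way pairs C4 with C9 and O6 with C7: `CC(C)(C)[N+:2](=[CH2:4])[O-:6].C1CC1[C:9]#[CH:7]>>CC(C)(C)[N:2]1[CH2:4][C:9](C2CC2)=[CH:7][O:6]1`. This is the substituted carbon at carbon path, and its name tells you that the carbon with the cyclopropyl group becomes bonded to carbon. C4-C9 and O6-C7 are the new bonds. The other way swaps the pairing: `CC(C)(C)[N+:2](=[CH2:4])[O-:6].C1CC1[C:9]#[CH:7]>>CC(C)(C)[N:2]1[CH2:4][CH:7]=[C:9](C2CC2)[O:6]1`. This is the substituted carbon at oxygen path, where C4-C7 and O6-C9 are the new bonds and C9 sits next to O6 in the product. On each path C4-N2 drops to a single bond and C7-C9 drops to a double bond. The two drawn products hold the same five ring atoms, in a different sequence.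

Three questions stand open. How far have the new bonds come at each transition state? What barrier does each path show? And how do the two transition states differ?

You need one convention for what comes next: the charges are IAO charges and the bond orders are of Wiberg's kind, in the IAO basis, at B3LYP-D3(BJ)/def2-SVP. Start on the substituted carbon at carbon path, where the reacting atoms form a ring of five atoms at the transition state. How far have the new bonds come? C4-C9 has made 35% of its change in bond order at the transition state of the substituted carbon at carbon path, and O6-C7 has made 30% of its change in bond order. Now turn to the substituted carbon at oxygen path, where the reacting atoms also form a ring of five atoms. C4-C7 has made 37% of its change in bond order at the transition state of the substituted carbon at oxygen path, and O6-C9 has made 27% of its change in bond order. Where does that put the saddle points along their paths? The transition state is early in both paths.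

Now for the heights of the two paths, and a convention to read them by: unless something else is named, barriers are counted from the separated molecules and given in electronic energy, in the gas phase, at ωB97M-V/def2-TZVP//B3LYP-D3(BJ)/def2-SVP. What does the calculation give for each path? Going from the substituted carbon at oxygen path to the substituted carbon at carbon path raises the barrier in electronic energy above the separated molecules at ωB97M-V/def2-TZVP//B3LYP-D3(BJ)/def2-SVP in the gas phase by 2.3 kcal/mol, from 12.8 kcal/mol to 15.1 kcal/mol. As a verdict on the fork, the substituted carbon at oxygen path is favoured over the substituted carbon at carbon path, of the paths computed.

How do the two transition states differ? Go through the reacting atoms one at a time. Begin with C4, which bonds to a carbon of the old triple bond on each path. The charge on C4 at the transition state of the substituted carbon at oxygen path, -0.19 e, and that at the transition state of the substituted carbon at carbon path, -0.19 e, are about the same. Next comes O6, the atom at the other end of the three-atom unit. At the two transition states you read -0.45 e on O6 at the transition state of the substituted carbon at oxygen path beside -0.43 e on O6 at the transition state of the substituted carbon at carbon path. What about the two carbons of the old triple bond? One transition state shows -0.29 e on C7 at the transition state of the substituted carbon at oxygen path and 0.03 e on C9. The other shows -0.17 e on C7 at the transition state of the substituted carbon at carbon path and -0.09 e on C9.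

Leave the transition states now and go to the two ring products you drew at the start. The reaction energy in electronic energy between the separate, relaxed molecules of the two sides at ωB97M-V/def2-TZVP//B3LYP-D3(BJ)/def2-SVP in the gas phase on the substituted carbon at oxygen path, -50.6 kcal/mol, is lower than that on the substituted carbon at carbon path, -48.0 kcal/mol. You can now set the gap in barriers beside a second comparison, in which the barrier in electronic energy above the separated molecules at B3LYP-D3(BJ)/def2-SVP in the gas phase on the substituted carbon at oxygen path, 7.9 kcal/mol, is lower than that on the substituted carbon at carbon path, 10.4 kcal/mol.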